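`Fc1ccc([C:3]#[N+:6][O-:9])cc1.C/[CH:7]=[CH:2]/C=O>>C[C@@H:7]1[C:3](c2ccc(F)cc2)=[N:6][O:9][C@H:2]1C=O`

`Fc1ccc([C:3]#[N+:6][O-:9])cc1.C/[CH:7]=[CH:2]/C>>C[C@@H:7]1[C:3](c2ccc(F)cc2)=[N:6][O:9][C@H:2]1C`

Read from left to right, both reactions drawn here are of one class: each is a 1,3-dipolar cycloaddition of a nitrile oxide to an alkene.

Both the formyl member and the methyl member start from the same nitrile oxide. Its carbon C3 carries a phenyl ring with a fluorine atom para to C3 and is triply bonded to N6, which bears a formal positive charge; N6 is singly bonded to O9, which bears a formal negative charge. The partner in each reaction is an alkene with a trans double bond between C7 and C2, and C7 carries a methyl group in both. The bond changes are also common to the two reactions. Two bonds form: C3-C7 joins the carbon of the nitrile oxide to one alkene carbon, and O9-C2 joins its oxygen to the other. C7-C2 drops to a single bond, and C3-N6 drops to a double bond.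

The one group that is changed stands on C2. The formyl member has a formyl group there and the methyl member has a methyl group, so the varied group sits directly on an atom that gains a bond, namely the bond to O9. Each product holds a five-membered ring of C3, N6, O9, C2 and C7, with the aryl ring on C3, the methyl group on C7 and the varied group on C2. C7 and C2 are drawn with defined configurations, and neither product carries a formal charge.

The two barriers have one kind of zero: the separated molecules; no structure is optimised anew for either level: the geometries are those of B3LYP-D3(BJ)/def2-SVP; two barriers that lie 1.0 kcal/mol or less apart count as too close to call; the kind of energy and the medium stay the same throughout: electronic energy, in the gas phase.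

The formyl member's barrier stands at 16.7 kcal/mol and the methyl member's at 18.0 kcal/mol at B3LYP/def2-SVP: the two lie 1.3 kcal/mol apart, and the formyl member has the lower barrier.

The barriers at B3LYP-D3(BJ)/def2-SVP are 8.1 kcal/mol for the formyl member and 9.9 kcal/mol for the methyl member: the two lie 1.8 kcal/mol apart, and the formyl member has the lower barrier.

Between B3LYP/def2-SVP and B3LYP-D3(BJ)/def2-SVP the two barriers move by -8.6 kcal/mol (the formyl member) and -8.1 kcal/mol (the methyl member); with its sign, as the methyl member's barrier less the formyl member's, the gap reads +1.3 kcal/mol and then +1.8 kcal/mol: a move of 0.5 kcal/mol.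

With 781 pairs of 884 reactions of this class counted, the sizes of the moves have these medians: 7.6 kcal/mol for a barrier, 0.5 kcal/mol for a gap; for eight of ten gaps the move is 1.2 kcal/mol or less; where the gap is called at B3LYP/def2-SVP, in 420 pairs, the order holds at B3LYP-D3(BJ)/def2-SVP in 353, turns in 8 and is too close to call in 59; this pair is among those counted.

With a further pair of the class in view, carry the gap over from B3LYP/def2-SVP to B3LYP-D3(BJ)/def2-SVP unchanged and allow 1.2 kcal/mol, which covers eight cases of ten; against a gap's 0.5 kcal/mol, a barrier's own median move is 7.6 kcal/mol: twice as much or more; these numbers are on the change of level alone, not on how true either level is.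

This pair's gap moves by 0.5 kcal/mol, within the 1.2 kcal/mol that eight of ten keep; the formyl member has the lower barrier at B3LYP/def2-SVP and at B3LYP-D3(BJ)/def2-SVP alike: the order holds.

How often such an estimate holds was counted on some computed cases of the class; for further cases it may hold less often.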